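In the hydrazone `C[CH2:8]/[CH:6]=[N:9]\[NH:3]C(C)(C)C`, N3 carries a tert-butyl group and the hydrogen H3, and it is joined by a single bond to N9. N9 is doubly bonded to C6, and C6 carries one hydrogen and an ethyl group, attached through its methylene carbon C8. The step as drawn is `CC(C)(C)[NH:3]/[N:9]=[CH:6]\[CH2:8]C>>CC(C)(C)[N:3]=[N+:9]=[CH-:6].C[CH3:8]`. This step is classed by the bonds that change in it: a carbon-hydrogen bond forms, a carbon-carbon bond breaks, a hydrogen-nitrogen bond breaks and a nitrogen-nitrogen single bond becomes a double bond; the other members are steps that start from one molecule, taken from a public data set and computed anew, that share this pattern. The sorting looks at the changing bonds and at which of them share an atom, at nothing beyond in the molecule; the members hold up to 10 non-hydrogen atoms. The reacting atoms lie along a chain, with H3 on N3 at one end, C8 on C6 at the other, and N9 between N3 and C6. The N3-H3 bond breaks, the C8-H3 bond forms and the C8-C6 bond breaks. The molecule separates into two fragments, and the ethyl group departs as ethane, `C[CH3:8]`, with H3 as the new hydrogen on C8. At the saddle point H3, N3, N9, C6 and C8 form a ring of five atoms. In the other product, `[CH-:6]=[N+:9]=[N:3]C(C)(C)C`, the N3-N9 bond rises to a double bond; N3 now bears the tert-butyl group and no hydrogen, N9 bears a formal positive charge, and C6, with its one hydrogen, bears a formal negative charge. Geometries from B3LYP-D3(BJ)/def2-SVP; on them electronic energies in the gas phase, barriers from the minimum at the reactant end of the path. At B3LYP/def2-SVP this step's barrier is 82.7 kcal/mol, at B3LYP-D3(BJ)/def2-SVP 82.4 kcal/mol: a move by -0.3 kcal/mol. Among the 57 steps of its class computed alike the median move is -0.4 kcal/mol; between -0.9 kcal/mol and +0.3 kcal/mol lie eight of ten: this step lies inside that span. A small median move, -0.4 kcal/mol: the allowance is what to mind; what carries over to a next step computed alike is the barrier at B3LYP/def2-SVP plus the class's median, with an allowance of 0.7 kcal/mol, as an estimate of the barrier at B3LYP-D3(BJ)/def2-SVP: the sum lay that near in eight of ten or more of the steps counted. With nothing added this step's barriers at B3LYP/def2-SVP and at B3LYP-D3(BJ)/def2-SVP lie 0.3 kcal/mol apart; adding the median gives 82.3 kcal/mol and leaves 0.1 kcal/mol: within the allowance. This step belongs to the 57 steps counted.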